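A: Begin with what the forecaster could see. It had the two drawn structures, the list of bonds that change, and the method and medium. It had no energy, no length, no bond order.

B: And the structures themselves?

A: The reactant is `[H]/N=[C:1]1/[C:3](C)=N[CH:6]=[CH:8]1`, a ring of five atoms. C1 bears the exocyclic imine nitrogen. C3 bears the methyl group and is doubly bonded to the ring nitrogen. C6 sits on the other side of that nitrogen, and C8 joins C6 to C1.

B: The product?

A: It is `C[C:3]1=N[CH:6]1[CH:8]=[C:1]=N`. A ring of three atoms remains, made of C3, the nitrogen and C6. C8 and C1 now hang from C6 as a chain that ends in the former imine nitrogen.

B: So which bonds must move?

A: C3-C1 breaks, and C3-C6 forms. In the drawing, C1-C8 rises to a double bond. C6-C8 drops to a single bond. The reacting atoms C1, C3, C6 and C8 make up a ring of four atoms at the saddle point.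

B: How did the forecaster get from there to a barrier?

A: The forecaster reasoned that the reactant has three double bonds in conjugation around its ring. It reasoned that the product gives this up for a small ring with a double bond inside it and a cumulated chain. The product was therefore expected to be costly in energy.

B: And the place of the saddle point?

A: The forecaster inferred that a costly product should put the transition state late. It pictured C3-C1 as already stretched there, and it pictured C3-C6 as made to a large extent.

B: Did it see any help for the migrating carbon?

A: The forecaster thought that the methyl group on C3 would give slight support. It thought that the lone pair on the ring nitrogen would assist as well. The forecaster judged that neither would make up for what the reactant gives away. The barrier was expected to lie above the usual pericyclic values.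

B: Then to the calculation. Geometry ahead of energy, please. What does the breaking bond look like?

A: The optimised reactant has C3-C1 measuring 1.52 Å at the reactant end of the path. At the saddle point the calculation finds C3-C1 measuring 2.12 Å at the transition state. The forecast of 2.10 Å for C3-C1 was 0.02 Å too short, which counts as a hit.

B: And the new bond?

A: The same structure shows C3-C6 measuring 1.74 Å. On that distance, the forecast of 1.85 Å for C3-C6 was 0.11 Å too long, which counts as a hit. For reference, the path ends with C3-C6 measuring 1.45 Å at the product end of the path.

B: Lengths are one gauge. What do the bond orders say?

A: A word on definitions: the bond orders are of Wiberg's kind, in the IAO basis and the charges are IAO charges, at B3LYP-D3(BJ)/def2-SVP. The computed values include a bond order of 0.57 for C3-C6 at the transition state and a bond order of 0.32 for C3-C1.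

B: The two bonds that only change order?

A: There the analysis yields a bond order of 1.52 for C1-C8 and a bond order of 1.22 for C6-C8.

B: How far along is the whole change?

A: C3-C6 has covered 58% of the way to its product bond order, and C3-C1 has covered 67% of the way to its product bond order. On average the two forming and breaking bonds stand at 62% of their change in bond order. The four changes come with a synchronicity of 0.93 at the transition state, and the path has a single stage.

B: Which answers the question of position.

A: The blind forecast that the transition state would be late holds: the saddle point is late.

B: Do the charges shift on the carbons involved?

A: C3 goes from a charge of 0.17 e on C3 at the reactant end of the path to a charge of 0.15 e on C3 at the transition state. C1 carries a charge of 0.14 e on C1 at the reactant end of the path and then a charge of 0.17 e on C1 at the transition state.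

B: Now the energies. What is the convention?

A: For all of them, what follows is electronic energy at ωB97M-V/def2-TZVP on geometries from B3LYP-D3(BJ)/def2-SVP in the gas phase wherever nothing else is named, with each barrier counted from the minimum at the reactant end of the path. Between the two ends, the calculation gives a 41.4 kcal/mol reaction energy in electronic energy between the minima at the two ends of the path at ωB97M-V/def2-TZVP//B3LYP-D3(BJ)/def2-SVP in the gas phase.

B: And the climb to the saddle point?

A: The ring contraction has a barrier in electronic energy above the minimum at the reactant end of the path at ωB97M-V/def2-TZVP//B3LYP-D3(BJ)/def2-SVP in the gas phase that comes to 85.7 kcal/mol. The blind forecast of 50.0 kcal/mol for the barrier in electronic energy above the minimum at the reactant end of the path at ωB97M-V/def2-TZVP//B3LYP-D3(BJ)/def2-SVP in the gas phase was 35.7 kcal/mol too low.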